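Notes on this step: `c1(ccccc1)C(Oc1c(ccc([c:8]1)OC[CH:1]=[CH2:7])C(/C=C/c1ccc(c(c1)O)O)=O)=O>>O(c1[c:8]2c(OC[C@H:1]2[CH2:7])ccc1C(/C=C/c1ccc(O)c(c1)O)=O)C(c1ccccc1)=O`

C1-C8 has to form, and no bond is drawn as breaking. C7-C1 becomes single: it is drawn double in the reactant and single in the product. As drawn, the step is a five-membered ring closure by an aryl radical onto an allyl group.

Now the neighbours. C8 is the radical carbon of the benzene ring, with no hydrogen drawn on it. On one side it has the ring carbon carrying the allyloxy oxygen, on the other the ring carbon carrying the benzoate ester. The ketone side chain, with its alkene and dihydroxyphenyl ring, stands next to the ester. C1 is the inner alkene carbon of the allyl group and C7 its terminal carbon. The new ring as drawn has five atoms: two carbons of the benzene ring, the oxygen, the methylene carbon and the former inner alkene carbon. C7 stays outside that ring, as a methylene radical on C1.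

Open questions: how far apart are C1 and C8 in the transition structure, and what has happened to the alkene there?

The reactant has C7-C1 of length 1.32 Å in the path's first minimum. The saddle point shows a C1-C8 separation of 2.34 Å in the transition structure, with a C7-C1 distance of 1.34 Å in the transition state. The product has a C1-C8 distance of 1.51 Å at the end of the path, with C7-C1 of length 1.48 Å at the path's end.

How high is the climb, and where do the energies land?

A neural network potential named OrbMol v2 gave both energies and geometries. For these questions, energies are gas-phase free energy (low modes treated after Grimme, 298 K, 1 atm), measured from the path's first minimum. The computation gives a 3.5 kcal/mol barrier. The step comes with a reaction energy of -33.8 kcal/mol, from one end of the path to the other. The path was followed from a single starting conformer. The potential stands in for ωB97M-V with def2-TZVPD.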